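Question: in the step `C[S@@:3](=[O:7])[S:1][CH2:5]c1ccc(C#N)cc1>>C[S:3][OH:7].N#Cc1ccc([CH:5]=[S:1])cc1`, which bonds change, and what sits at the reacting atoms?

H5-O7 has to be made, and H5-C5 and S1-S3 have to be broken. The step drawn here, read from left to right, is a syn elimination of a thiosulfinate over five centres, giving a thiocarbonyl compound and a sulfenic acid.

The reactant, `C[S@@:3](=[O:7])[S:1][CH2:5]c1ccc(C#N)cc1`, is a thiosulfinate with three groups on S3: a methyl group, O7 and S1. S3 is drawn as a stereocentre. S1 links S3 to C5, a benzylic methylene carbon that carries H5, a second hydrogen and a benzene ring with a cyano group para to C5. H5 passes from C5 to O7, and the five atoms of the ring in the transition state are H5, C5, S1, S3 and O7.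

On the product side, `C[S:3][OH:7]` is the sulfenic acid: S3 bears its methyl group and O7, and O7 bears the former H5. S3-O7 drops to a single bond. The other product, `N#Cc1ccc([CH:5]=[S:1])cc1`, is the thiocarbonyl compound: C5-S1 rises to a double bond, and C5 bears the remaining hydrogen and the cyanophenyl ring. S1 has C5 as its only partner.

Both levels are run on one set of geometries, from B3LYP-D3(BJ)/def2-SVP; the comparison is of electronic energies in the gas phase; a reaction energy is the difference between the separate, relaxed molecules of the two sides. At B3LYP-D3(BJ)/def2-SVP this step's reaction energy is 14.2 kcal/mol; at ωB97M-V/def2-TZVP it is 20.0 kcal/mol: the reaction energy shifts by +5.8 kcal/mol. For this class (83 counted steps), the median shift is +4.9 kcal/mol and eight of ten fall between +2.8 kcal/mol and +6.3 kcal/mol; among those counted, this step lies inside that span. On a further step of the class, its reaction energy at B3LYP-D3(BJ)/def2-SVP plus 4.9 kcal/mol stands for the one at ωB97M-V/def2-TZVP; 2.1 kcal/mol is the margin, that span's farthest reach from its median; that margin is on the change of level alone. On this step: 14.2 kcal/mol plus 4.9 kcal/mol gives 19.1 kcal/mol, where ωB97M-V/def2-TZVP gives 20.0 kcal/mol, 0.9 kcal/mol away, inside the margin.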